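`[H]/N=[C:5]1\[C-:7](C)[C:8](C)(C)[NH2+:4]1`

One bond has to break here, C8-N4, and that is the only bond that disappears from the drawing. The starting material `[H]/N=[C:5]1\[C-:7](C)[C:8](C)(C)[NH2+:4]1` is a small ring made of N4, C5, C7 and C8. N4 carries two hydrogens and a positive charge, C7 carries a methyl group and a negative charge, C8 carries two methyl groups, and C5 holds the imine nitrogen outside the ring. When C8-N4 breaks, the ring opens. C7-C8 rises to a double bond, the two formal charges cancel, and N4 stays on C5 as a plain amino group. The product is the open chain `[H]/N=[C:5](\[C:7](C)=[C:8](C)C)[NH2:4]`. At the saddle point the reacting atoms form a ring of four atoms.

That is all the drawings tell me. What I want as a synthetic chemist is a height for the climb out of the starting ring, and I also want to see how that height moves when the method is changed. How high is the barrier, and what does each method make of it?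

A word on bookkeeping comes in here: barriers are counted from the minimum at the reactant end of the path; unless something else is named they are given in electronic energy, in the gas phase, at B3LYP-D3(BJ)/def2-SVP. The saddle point and the two minima beside it were optimised at that level, and the other methods were then applied to those structures without reoptimising.

For the ring opening the calculation gives a barrier of 12.6 kcal/mol in electronic energy above the minimum at the reactant end of the path at B3LYP-D3(BJ)/def2-SVP in the gas phase. The energy change of the step comes out as a reaction energy of -47.2 kcal/mol in electronic energy between the minima at the two ends of the path at B3LYP-D3(BJ)/def2-SVP in the gas phase.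

Next I take the same functional and basis set with the dispersion term left off. The calculation then gives a barrier of 12.5 kcal/mol in electronic energy above the minimum at the reactant end of the path at B3LYP/def2-SVP//B3LYP-D3(BJ)/def2-SVP in the gas phase. Put side by side, at B3LYP-D3(BJ)/def2-SVP, in electronic energy, the D3(BJ) dispersion term moves the barrier, counted from the minimum at the reactant end of the path, by 0.1 kcal/mol, which counts as about the same.

Then come the two other functionals, each with its own basis set. With the one from the Minnesota family the calculation gives a barrier of 15.8 kcal/mol in electronic energy above the minimum at the reactant end of the path at M06-2X/def2-TZVP//B3LYP-D3(BJ)/def2-SVP in the gas phase. Against the starting number, going from B3LYP-D3(BJ)/def2-SVP to M06-2X/def2-TZVP//B3LYP-D3(BJ)/def2-SVP, in electronic energy in the gas phase, raises the barrier, counted from the minimum at the reactant end of the path, by 3.2 kcal/mol. The same method gives a reaction energy of -47.1 kcal/mol in electronic energy between the minima at the two ends of the path at M06-2X/def2-TZVP//B3LYP-D3(BJ)/def2-SVP in the gas phase.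

What does the remaining functional say about the same climb? Here the calculation gives a barrier of 15.0 kcal/mol in electronic energy above the minimum at the reactant end of the path at ωB97M-V/def2-TZVP//B3LYP-D3(BJ)/def2-SVP in the gas phase. For the step as a whole it gives a reaction energy of -46.6 kcal/mol in electronic energy between the minima at the two ends of the path at ωB97M-V/def2-TZVP//B3LYP-D3(BJ)/def2-SVP in the gas phase. Set against the level of the geometries, going from B3LYP-D3(BJ)/def2-SVP to ωB97M-V/def2-TZVP//B3LYP-D3(BJ)/def2-SVP, in electronic energy in the gas phase, raises the barrier, counted from the minimum at the reactant end of the path, by 2.3 kcal/mol.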